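Whoever forecasts this step blind has the drawing, the bonds that change, the level and the medium to go on, and has no energy, no distance and no bond order. The step as drawn runs `C[Se@:9]([CH2:4][C:1](OC(F)(F)F)=[CH2:7])=[O:6]>>C[Se:9][O:6][CH2:7][C:1](OC(F)(F)F)=[CH2:4]`. The step drawn here, read from left to right, is a [2,3]-sigmatropic rearrangement of an allylic sulfoxide or selenoxide (the Mislow-Evans type).

What can be read off without any number? In the reactant Se9 carries a methyl group, the oxygen O6 and the carbon C4. C4 is joined to C1, and C1 bears the trifluoromethoxy group and a double bond to C7. In the product O6 is bound to C7, and selenium keeps its methyl group and O6. So C7-O6 forms and C4-Se9 breaks, while C1-C4 rises to a double bond, and C7-C1 and Se9-O6 each drop to a single bond. The atoms Se9, O6, C7, C1 and C4 make up the ring of five reacting atoms at the transition state.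

What would a reader of these structures make of that? The forecaster reasoned that the electrons would flow around this ring in a symmetry-allowed way. It judged that the trifluoromethoxy group on C1 would act on the alkene in two opposing ways, and that these effects would nearly cancel. The forecaster expected a barrier close to that of the same compound without that group. The forecaster argued that a weak selenium-oxygen double bond would give way to a strong new carbon-oxygen single bond. It concluded that the step should release appreciable energy and that the transition state should be early, with C4-Se9 stretched and C7-O6 still open. From all this the forecaster inferred a value for the barrier and a distance for each of the two bonds.

What has to be known next is where those bonds stand at the saddle point. Take the bond that breaks. It begins with a C4-Se9 distance of 2.03 Å at the reactant end of the path, and the calculation places the saddle point at a C4-Se9 distance of 2.51 Å at the transition state. The forecast of 2.30 Å for C4-Se9 turned out 0.21 Å too short.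

And the bond being made? The product end has a C7-O6 distance of 1.42 Å at the product end of the path, and the optimised structure at the saddle point has a C7-O6 distance of 2.10 Å at the transition state. The forecast of 2.10 Å for C7-O6 turned out exactly right, which counts as a hit.

Distances leave a further question: how much bonding is present at that point? By bond order is meant the Wiberg bond order in the IAO basis, by charge the IAO charge, at B3LYP-D3(BJ)/def2-SVP. The saddle point carries a C7-O6 bond order of 0.34 at the transition state and a C4-Se9 bond order of 0.42. C7-O6 stands at 33% of its change in bond order, and C4-Se9 stands at 47% of its change in bond order. Elsewhere in the ring the calculation has a C1-C4 bond order of 1.38, a C7-C1 bond order of 1.48 and an Se9-O6 bond order of 1.18.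

What of the charges on the selenium-oxygen pair? The path starts with Se9 with a charge of 1.11 e at the reactant end of the path and reaches Se9 with a charge of 0.78 e at the transition state. The oxygen has O6 with a charge of -0.86 e at the reactant end of the path, then O6 with a charge of -0.71 e at the transition state.

How do the two bonds stand as a pair? The two forming and breaking bonds have made 40% of their change in bond order on average, with a synchronicity of 0.83 at the transition state. That leaves the look of the transition state. The blind forecast that the transition state would be early does not hold: the saddle point is central.

The energy remains to be asked about. Unless something else is named, an energy here is an electronic energy at ωB97M-V/def2-TZVP on geometries from B3LYP-D3(BJ)/def2-SVP in the gas phase and a barrier is counted from the minimum at the reactant end of the path. What separates the two ends? The calculation has a reaction energy of -13.9 kcal/mol in electronic energy between the minima at the two ends of the path at ωB97M-V/def2-TZVP//B3LYP-D3(BJ)/def2-SVP in the gas phase. And what stands between them? The path passes over a barrier that comes to 17.7 kcal/mol in electronic energy above the minimum at the reactant end of the path at ωB97M-V/def2-TZVP//B3LYP-D3(BJ)/def2-SVP in the gas phase. The blind forecast of 13.0 kcal/mol for the barrier in electronic energy above the minimum at the reactant end of the path at ωB97M-V/def2-TZVP//B3LYP-D3(BJ)/def2-SVP in the gas phase turned out 4.7 kcal/mol too low.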